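`[Rh+2:3]<-1<-2<-3<-4(<-[n:5]5c(c(C(NC(c6ccccc6)(C)C)=O)cnc5-c5ncs[cH:1]5)[OH:6])(<-[cH-]5[cH]4[cH]1[cH]3[cH]52)[O:7]C(C)=[O:4]`

My organic partner is a pyrimidine ring with a thiazole on it, and it sits on rhodium Rh3 through ring nitrogen N5. Here is the step: `[Rh+2:3]<-1<-2<-3<-4(<-[n:5]5c(c(C(NC(c6ccccc6)(C)C)=O)cnc5-c5ncs[cH:1]5)[OH:6])(<-[cH-]5[cH]4[cH]1[cH]3[cH]52)[O:7]C(C)=[O:4]>>[Rh+2:3]<-1<-2<-3<-4<-5([c:1]6c(ncs6)-c6ncc(C(=O)NC(C)(c7ccccc7)C)c([n:5]61)[OH:6])(<-[cH]1[cH-]5[cH]2[cH]3[cH]14)<-[O:7]=C([OH:4])C`. The pyrimidine also carries a hydroxyl with H6 and an amide arm, and the thiazole holds C1 with H1 on it. I turn to the metal. The ligands on Rh3 at the start include cyclopentadienyl and acetate. The source of both geometries and energies is OrbMol v2, a neural network potential. O7 holds the metal, and O4 stands free. At the start C1 is within reach of Rh3, a contact that is not drawn. What happens here is a carbon-hydrogen cleavage at rhodium in which a bound carboxylate takes the hydrogen. By the drawing, Rh3-C1 and H1-O4 form, and C1-H1 breaks. The system carries a single positive charge overall, with no counterion. Opening the carboxylate chelate comes before this step and is not in the barrier. Next comes a blind forecast. It saw the structures, the kind of step and a remark on the starting form, and no number.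

The forecaster reasoned that N5 already held the metal, which pressed C1-H1 against Rh3 and spared most of the cost of approach. It saw O7 on the metal and O4 free and basic, placed to reach H1 in a ring-shaped arrangement. It judged that the cationic metal polarised C1-H1 and that a thiazole carbon beside sulfur was among the more acidic aromatic positions, and both points argued for a modest barrier. It allowed that H6 reaching the acetate might stabilise the start a little and raise the barrier, and it set the amide aside as too far from the metal to matter. For the saddle point it pictured an early to central position, with the metal-carbon bond almost formed and H1 shared but still nearer C1 than O4. It took the strong rhodium-aryl bond of the product as a gain only partly kept, since acetic acid held through its carbonyl oxygen O7 was a weaker donor than acetate, and it looked for mild exothermicity.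

Now the calculation. OrbMol v2 was fitted to ωB97M-V/def2-TZVPD, and a small network taught at this level on like steps corrected its electronic energies. I start with the energies. The scale is gas-phase electronic energy, from the starting form. The path climbs to a saddle point 7.2 kcal/mol above the start. The barrier comes from a single initial conformer. On the barrier the forecaster said 11.0 kcal/mol, which is 3.8 kcal/mol too high. The end lies 8.9 kcal/mol below the start, and I count 16.1 kcal/mol for the reverse step. The guess for end minus start, -4.0 kcal/mol, ended up 4.9 kcal/mol too high. Electronic energies hold no zero-point energy, while a hydrogen moves in this step.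

I follow the carbon first. Rh3-C1 passes from 2.43 Å in the starting form to 2.18 Å at the top of the barrier and to 2.02 Å in the final form. For Rh3-C1 at the saddle the guess was 2.20 Å, 0.02 Å too long. Now the moving hydrogen. C1-H1 passes from 1.08 Å in the starting form to 1.30 Å at the top of the barrier. For C1-H1 in the transition structure the forecast came to 1.33 Å, 0.03 Å too long. H1-O4 moves from 1.33 Å at the top of the barrier to 0.98 Å in the final form. The angle C1-H1-O4 is 175° at the top of the barrier. I check the shape around the metal. The angle N5-Rh3-C1 is 76° at the top of the barrier and 78° in the final form. At the top of the barrier the angle O7-Rh3-C1 comes to 98°. In the end drawing, O7 is the carbonyl oxygen of acetic acid on the metal. Rh3-O7 goes from 2.05 Å in the starting form to 2.08 Å at the top of the barrier and to 2.14 Å in the final form. Last, I look at the hydroxyl on the pyrimidine. The contact H6···O7 goes from 1.8 Å through 1.9 Å at the top of the barrier to 2.7 Å.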